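`CN(C)/[CH:3]=[CH:5]/[CH:8]=[CH2:1].N#C/[CH:6]=[CH:9]/C#N`

Let us start with the ring in which the bonds change: at the saddle point the reacting atoms C1, C8, C5, C3, C9 and C6 close a ring of six atoms. We draw the diene `[CH2:1]=[CH:8]/[CH:5]=[CH:3]/N(C)C`, with its dimethylamino group on C3, next to `N#C/[CH:6]=[CH:9]/C#N`, which carries one cyano group on C6 and one on C9. The labelled picture is `CN(C)/[CH:3]=[CH:5]/[CH:8]=[CH2:1].N#C/[CH:6]=[CH:9]/C#N>>CN(C)[C@@H:3]1[CH:5]=[CH:8][CH2:1][C@@H:6](C#N)[C@@H:9]1C#N`. Two bonds form, C1-C6 and C3-C9. Inside the diene, C1-C8 drops to a single bond, C5-C3 drops to a single bond, and C8-C5 rises to a double bond. In the dinitrile, C6-C9 drops to a single bond. What we end with is the cyclohexene `CN(C)[C@@H]1C=CC[C@@H](C#N)[C@@H]1C#N`.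

The saddle point and the minima on both sides were optimised at B3LYP-D3(BJ)/def2-SVP; each further level is a single point on those structures. Now we need a convention for the energies: barriers are counted from the separated molecules; unless something else is named they are given in electronic energy, in the gas phase, at B3LYP-D3(BJ)/def2-SVP.

What do we want to know? How much does the barrier of this one step depend on the level that we name with it? Which way does each change of level push it, and by how much?

We keep the first functional and swap the basis set: going from B3LYP-D3(BJ)/def2-SVP to B3LYP-D3(BJ)/6-31G(d)//B3LYP-D3(BJ)/def2-SVP, in electronic energy in the gas phase, moves the barrier, counted from the separated molecules, by 0.5 kcal/mol, which counts as about the same. Then we turn to the Minnesota level, where going from B3LYP-D3(BJ)/def2-SVP to M06-2X/6-311+G(d,p)//B3LYP-D3(BJ)/def2-SVP, in electronic energy in the gas phase, raises the barrier, counted from the separated molecules, by 3.1 kcal/mol. For the next pair we begin with the basis set of the geometry, and going from B3LYP-D3(BJ)/def2-SVP to PBE0-D3(BJ)/def2-SVP//B3LYP-D3(BJ)/def2-SVP, in electronic energy in the gas phase, lowers the barrier, counted from the separated molecules, by 2.2 kcal/mol. With the triple-zeta basis set, going from B3LYP-D3(BJ)/def2-SVP to PBE0-D3(BJ)/def2-TZVP//B3LYP-D3(BJ)/def2-SVP, in electronic energy in the gas phase, moves the barrier, counted from the separated molecules, by 0.1 kcal/mol, which counts as about the same. For the range-separated level, going from B3LYP-D3(BJ)/def2-SVP to ωB97X-D/def2-TZVP//B3LYP-D3(BJ)/def2-SVP, in electronic energy in the gas phase, raises the barrier, counted from the separated molecules, by 6.0 kcal/mol.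

With the shifts on the board we write the barriers beside them, in the same order of levels: keeping the structures of the saddle point and of the minima on both sides as B3LYP-D3(BJ)/def2-SVP gave them, the barrier in electronic energy above the separated molecules in the gas phase is 3.5 kcal/mol at B3LYP-D3(BJ)/def2-SVP, 3.0 kcal/mol at B3LYP-D3(BJ)/6-31G(d), 6.5 kcal/mol at M06-2X/6-311+G(d,p), 1.2 kcal/mol at PBE0-D3(BJ)/def2-SVP, 3.6 kcal/mol at PBE0-D3(BJ)/def2-TZVP and 9.4 kcal/mol at ωB97X-D/def2-TZVP.

The reaction energies get a corner of their own. For the geometry's own level we note a -34.7 kcal/mol reaction energy in electronic energy between the separate, relaxed molecules of the two sides at B3LYP-D3(BJ)/def2-SVP in the gas phase. With the other basis set we find a -35.9 kcal/mol reaction energy in electronic energy between the separate, relaxed molecules of the two sides at B3LYP-D3(BJ)/6-31G(d)//B3LYP-D3(BJ)/def2-SVP in the gas phase. The third entry is a -40.7 kcal/mol reaction energy in electronic energy between the separate, relaxed molecules of the two sides at M06-2X/6-311+G(d,p)//B3LYP-D3(BJ)/def2-SVP in the gas phase. Next we write a -44.5 kcal/mol reaction energy in electronic energy between the separate, relaxed molecules of the two sides at PBE0-D3(BJ)/def2-SVP//B3LYP-D3(BJ)/def2-SVP in the gas phase, and under it a -39.3 kcal/mol reaction energy in electronic energy between the separate, relaxed molecules of the two sides at PBE0-D3(BJ)/def2-TZVP//B3LYP-D3(BJ)/def2-SVP in the gas phase. The bottom line of the corner is a -37.9 kcal/mol reaction energy in electronic energy between the separate, relaxed molecules of the two sides at ωB97X-D/def2-TZVP//B3LYP-D3(BJ)/def2-SVP in the gas phase.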